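`O=[C:6]=[CH:7]Cl.N#Cc1cccc([CH:5]=[O:1])c1`

"When the group on C7 of the ketene changes, what else changes along with the barrier for its addition to this aldehyde?"

Good question, and we can take it slowly, beginning with the drawings. Here is the ketene of the chloro member, `O=[C:6]=[CH:7]Cl`: chlorine and one hydrogen sit on C7, and C7 is doubly bonded to C6, which carries the ketene oxygen. Its partner is the aldehyde `N#Cc1cccc([CH:5]=[O:1])c1`: C5 bears one hydrogen and a benzene ring, O1 is doubly bonded to C5, and a cyano group stands on the ring, meta to C5.

Now put the two together as drawn: `O=[C:6]=[CH:7]Cl.N#Cc1cccc([CH:5]=[O:1])c1>>N#Cc1cccc([C@@H:5]2[C@H:7](Cl)[C:6](=O)[O:1]2)c1`. Two bonds form, C7-C5 and C6-O1. C7-C6 drops to a single bond, and C5-O1 drops to a single bond. The product `N#Cc1cccc([C@H]2OC(=O)[C@H]2Cl)c1` holds a four-membered ring of three carbons and one oxygen, with a carbonyl on one of the carbons. The chlorine stays on its carbon, which is now a ring carbon next to that carbonyl.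

The other three members keep this aldehyde and change only the group on C7. In `O=[C:6]=[CH:7]Br` that group is bromine, in `O=[C:6]=[CH:7]F` it is fluorine, and in `C[CH:7]=[C:6]=O` it is a methyl group. As drawn, the series falls into two kinds: the chloro, bromo and fluoro members place a halogen directly on C7, and the methyl member places a carbon there. In every member the varied group is attached to the very atom that takes the new bond to C5.

Before any number, consider how one might reason from the drawings alone. A forecaster did exactly that. The forecaster reasoned that a halogen on C7 would pull electron density out of the ketene and make C6 a better target for the oxygen lone pair. It thought that a halogen lone pair would also feed the pi system and raise the energy of the free ketene. The forecaster expected fluorine to do both most strongly, then chlorine, then bromine. Methyl was thought to do the opposite: it should push electron density into the ketene and make C6 a poorer target. The forecaster judged that the barriers would rise in the order fluoro, chloro, bromo and methyl.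

Now for the calculation. Throughout, energies are given in electronic energy at ωB97M-V/def2-TZVP//B3LYP-D3(BJ)/def2-SVP in the gas phase, unless something else is named, and a barrier is counted from the separated molecules.

The blind forecast that the barriers would rise in the order the fluoro member, the chloro member, the bromo member and the methyl member holds: in rising order of the barrier in electronic energy above the separated molecules at ωB97M-V/def2-TZVP//B3LYP-D3(BJ)/def2-SVP in the gas phase: the fluoro member, 13.1 kcal/mol; the chloro member, 18.8 kcal/mol; the bromo member, 20.4 kcal/mol; the methyl member, 24.0 kcal/mol.

The four barriers span a range of 10.9 kcal/mol between the lowest and the highest value of the barrier in electronic energy above the separated molecules at ωB97M-V/def2-TZVP//B3LYP-D3(BJ)/def2-SVP in the gas phase in the series.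

With the barriers in hand, we can ask about one quantity at a time, starting at the transition state. For what comes next, by bond order is meant the Wiberg bond order in the IAO basis, by charge the IAO charge, at B3LYP-D3(BJ)/def2-SVP. The transition state is early in all four members.

How far have the two new bonds come at that point? Member by member, the two forming bonds have made 31% of their change in bond order on average at the transition state of the fluoro member, and the two forming bonds have made 34% of their change in bond order on average at the transition state of the chloro member. For the other two, the two forming bonds have made 35% of their change in bond order on average at the transition state of the bromo member, and the two forming bonds have made 37% of their change in bond order on average at the transition state of the methyl member.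

Next, look at one of those bonds in the optimised structures. In rising order of the length of C6-O1 at the transition state: the bromo member, 1.71 Å, and the methyl member, 1.71 Å, and the chloro member, 1.72 Å, about the same; the fluoro member, 1.79 Å.

Now set the two forming bonds against each other within one member. Here at the transition state of the chloro member, C7-C5 is less advanced than C6-O1, and at the transition state of the bromo member, C7-C5 is less advanced than C6-O1. Likewise, at the transition state of the methyl member, C7-C5 is less advanced than C6-O1.

One figure for how evenly the two bonds change is the synchronicity. The calculation assigns a synchronicity of 0.70 at the transition state of the fluoro member and a synchronicity of 0.70 at the transition state of the methyl member. Beside these stand a synchronicity of 0.66 at the transition state of the chloro member and a synchronicity of 0.66 at the transition state of the bromo member.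

What about the atom that carries the varied group? In rising order of the charge on C7 at the transition state: the bromo member, -0.37 e; the chloro member, -0.31 e; the methyl member, -0.26 e; the fluoro member, -0.01 e.

Does that charge go along with the barrier here?

Among the four members, in four of the six pairs that differ in both, the lower barrier in electronic energy above the separated molecules at ωB97M-V/def2-TZVP//B3LYP-D3(BJ)/def2-SVP in the gas phase goes with the less negative charge on C7 at the transition state, in the other two with the more negative: the two do not go one way together.

Now the energy of the whole reaction, from the separate molecules to the ring. In the calculation, in rising order of the reaction energy in electronic energy between the separate, relaxed molecules of the two sides at ωB97M-V/def2-TZVP//B3LYP-D3(BJ)/def2-SVP in the gas phase: the fluoro member, -41.3 kcal/mol; the chloro member, -34.6 kcal/mol; the bromo member, -33.2 kcal/mol, and the methyl member, -32.3 kcal/mol, about the same.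

Does the reaction energy go along with the barrier here?

Among the four members, in every pair that differs in both, the lower barrier in electronic energy above the separated molecules at ωB97M-V/def2-TZVP//B3LYP-D3(BJ)/def2-SVP in the gas phase goes with the lower reaction energy between the separate, relaxed molecules of the two sides; in one further pair the barrier differs though the reaction energy does not.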